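The structure under discussion is `Fc1cccc(Cl)c1-c1n[n:5]([CH3:8])[c:3](-[c:7]2[c:1]([Cl:4])c(Cl)c(-c3ccc(-c4ccccc4)cc3)[s:2]2)[n:6]1`. At the far end of the drawing, an unsubstituted phenyl ring is bonded to a benzene ring, and the opposite carbon of that benzene ring is bonded to a thiophene carbon beside S2. Moving round the thiophene, the next carbon bears a chlorine, then comes C1, and then C7, which closes the ring back to S2. C7 is bonded to C3 of a five-membered triazole ring, in which C3 sits between N5 and N6. The remaining carbon of the triazole carries a benzene ring with a fluorine and a chlorine on the carbons flanking its point of attachment. The moving part is the bond between C7 and C3, which links the pair of five-membered rings. No bond forms or breaks: this is a biaryl-type turn through the plane. Around C7-C3, N5 bears a methyl group, N6 is bare, C1 bears a chlorine and S2 is bare. In the flat form C1 lines up with N6, and S2 with N5. A second flat form, C1 beside N5, was left out.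

The forecast began from the ring sizes, reasoning that a bond between a pair of five-membered rings opens the outward angles and splays the ortho groups apart, which in its view made crowding milder than in a biaryl of six-membered rings, while conjugation between the electron-rich thiophene and the electron-poor triazole pulled toward flatness. It then weighed the edges of the flat form and saw a penalty on each. On one edge it judged the methyl carbon on N5, with H8, to press against the large sulfur S2, a real but soft clash, given a polarizable sulfur and wide angles that keep the groups from meeting head on. On the other edge it placed Cl4 beside the lone pair of N6, with no bulk problem but an electrostatic repulsion between lone pairs. It dismissed the opposite flat form, with Cl4 against the methyl group, as far worse, and had the molecule relieve both contacts by a moderate twist that kept part of the conjugation. It therefore pictured the flat point as a modest hilltop, with retained conjugation offsetting much of the strain and leaving a shallow barrier. It set aside the remote aryl groups and the second chlorine on the thiophene as minor, apart from small electronic effects.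

All of this is for the gas phase, in electronic energy, with barriers taken from the minimum where the turn starts. OrbMol v2 is a neural network potential trained on ωB97M-V/def2-TZVPD energies and forces; only one starting conformer was followed. The calculation gives a 3.9 kcal/mol barrier, and the step ends 1.8 kcal/mol above where it began. The same path holds a return barrier of 2.1 kcal/mol. The twist of one ring against the other goes from about 55° in the first minimum to 1° at the transition state and to about 65° in the second minimum. At the transition state the torsion angle C1-C7-C3-N5 comes to -179°. Cl4···N6 at 3.03 Å is the closest contact on its side at the transition state. S2···H8 closes to 2.83 Å at the transition state. The angle S2-C7-C3 reads 123° at the transition state, against 120° in the first minimum and 122° in the second minimum. C7-C3 keeps the value 1.46 Å from start to end. The verdicts on the forecast follow. The guess for the barrier, 2.2 kcal/mol, lay 1.7 kcal/mol too low. For the twist at the start the guess was 42°, about 13° too narrow.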